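Two bonds have to be made in `C[N+:6](=[CH2:8])[CH2-:1].O=[N+]([O-])c1ccc(C[C:3]#[CH:5])cc1>>C[N:6]1[CH2:8][CH:5]=[C:3](Cc2ccc([N+](=O)[O-])cc2)[CH2:1]1`: C8-C5 and C1-C3. Each of them joins one partner to the other. No bond breaks as drawn. C8-N6 drops to a single bond, and C5-C3, a triple bond on the left, drops to a double bond on the right.

As drawn, from left to right, this step is a 1,3-dipolar cycloaddition of an azomethine ylide to an alkyne.

Trust the labels and nothing else, and go through the atoms. In the left partner N6 carries a methyl group and a formal positive charge. N6 is joined to C8 by a double bond and to C1 by a single bond, and C1 carries the formal negative charge. In the other partner C5 is the terminal carbon of the alkyne and bears one hydrogen. C3 bears a methylene group, and that methylene links to a benzene ring with a nitro group in the para position. Now walk round the right side of the arrow: N6, C8, C5, C3, C1 and back to N6, a ring of five atoms. C3 still bears its methylene group there, C5 its hydrogen, and N6 its methyl group, now with no formal charge on it. The methylene end C1 is tied to the substituted carbon C3, and the methylene end C8 to the terminal carbon C5.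

A drawing is silent on heights and distances. Any number has to say what it is measured against: unless something else is named, an energy here is an electronic energy at B3LYP-D3(BJ)/def2-SVP in the gas phase and a barrier is counted from the complex of the two partners. Bond orders get their own line: charges are IAO charges and bond orders are Wiberg bond orders in the IAO basis. The path has a single stage.

How far apart are C8 and C5, and C1 and C3, where the stretch of bond change opens? At 1% of the stretch of the path in which the bonds change, the electronic energy at B3LYP-D3(BJ)/def2-SVP in the gas phase is 1.2 kcal/mol above the complex of the two partners, with C8-C5 at 2.80 Å (bond order 0.08), C1-C3 at 2.80 Å (0.07).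

Where, then, does the transition state lie? The transition state comes at 23% of the stretch of the path in which the bonds change. How high does it stand? The calculation gives a barrier of 2.7 kcal/mol at B3LYP-D3(BJ)/def2-SVP in the gas phase, in electronic energy, above the complex of the two partners. Beside it stands a barrier of 3.9 kcal/mol at ωB97M-V/def2-TZVP//B3LYP-D3(BJ)/def2-SVP in the gas phase, in electronic energy, above the complex of the two partners.

How far have C8-C5 and C1-C3 gone in bond order at the transition state? At the transition state the two forming bonds stand, on average, at 17% of their change in bond order; under 40% counts as early and over 60% as late, so it is early; the per cent of the stretch measures something else, the place on the way.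

What, then, do C8-C5 and C1-C3 show at the neighbouring point? At 24% of the stretch of the path in which the bonds change, the electronic energy at B3LYP-D3(BJ)/def2-SVP in the gas phase is 2.7 kcal/mol above the complex of the two partners, with C8-C5 at 2.52 Å (bond order 0.21), C1-C3 at 2.51 Å (0.20). The path goes on beyond the point at 24% of that stretch: the energy there is still 82.6 kcal/mol above the minimum at the product end of the path. In the calculation the step has a -79.9 kcal/mol reaction energy at B3LYP-D3(BJ)/def2-SVP in the gas phase, in electronic energy, between the minima at the two ends of the path.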